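What happens, bond by bond, in this reaction: `[CH:3]#[N+:2][CH2-:8].FC(F)C[C:1]#[CH:5]>>FC(F)C[C:1]1=[CH:5][CH2:8][N:2]=[CH:3]1`?

Let us start at the reactant end and read the structures slowly, atom by atom. The left side holds two molecules. One is `[CH:3]#[N+:2][CH2-:8]`. Here C3 carries one hydrogen and is triply bonded to N2, which bears a positive formal charge. N2 is also bonded to C8, a methylene end with a negative formal charge. So C3, N2 and C8 make a chain of three atoms with a carbon at each end. The other molecule is `FC(F)C[C:1]#[CH:5]`. Its triple bond joins C1 and C5. C5 carries one hydrogen, and C1 carries a methylene group that leads on to the difluoromethyl group.

Now the right side. It holds one ring of five atoms. That ring is made of C1, C5, C8, N2 and C3. Two bonds form, C3-C1 and C8-C5. C1-C5, triple on the left, is drawn double on the right. C3 is doubly bonded to N2 in the ring, and the formal charges on N2 and C8 are gone. The side chain with its two fluorines still hangs on C1.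

The step drawn here, read from left to right, is a 1,3-dipolar cycloaddition of a nitrile ylide to an alkyne.

So much for the drawing; next we follow the atoms along the computed path. The level is B3LYP-D3(BJ)/def2-SVP in the gas phase and the energies are given in electronic energy, unless something else is named; a barrier is counted from the complex of the two partners. By bond order is meant the Wiberg bond order in the IAO basis, by charge the IAO charge.

Look at two pairs of atoms, C3 with C1 and C8 with C5. 3% into the stretch of the path in which the bonds change, the electronic energy at B3LYP-D3(BJ)/def2-SVP in the gas phase stands at 7.8 kcal/mol above the complex of the two partners; C3-C1 is 2.71 Å long (bond order 0.06), C8-C5 is 2.72 Å long (0.06).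

Where does the transition state lie? The transition state lies at 27% of the stretch of the path in which the bonds change.

How high does the path climb there? For that saddle point the calculation gives a barrier in electronic energy above the complex of the two partners at B3LYP-D3(BJ)/def2-SVP in the gas phase that comes to 11.6 kcal/mol. Beside it stands a barrier in electronic energy above the complex of the two partners at ωB97M-V/def2-TZVP//B3LYP-D3(BJ)/def2-SVP in the gas phase that comes to 12.4 kcal/mol.

How far have the two forming bonds come at that point? The two forming bonds have made 20% of their change in bond order at the transition state, on average: by that measure (under 40% early, over 60% late) it is early; where it lies on the way, in per cent of the stretch, is another measure. The path runs in one stage.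

Now return to C3-C1 and C8-C5, the two new bonds of the ring. 75% into the stretch of the path in which the bonds change, the electronic energy at B3LYP-D3(BJ)/def2-SVP in the gas phase stands at 35.1 kcal/mol below the complex of the two partners; C3-C1 is 1.89 Å long (bond order 0.82), C8-C5 is 1.88 Å long (0.85). The point at 75% of that stretch is not the path's end: its energy stands 52.5 kcal/mol above the minimum at the product end of the path. Overall the step has a reaction energy of -87.6 kcal/mol in electronic energy between the minima at the two ends of the path at B3LYP-D3(BJ)/def2-SVP in the gas phase.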